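The reaction under discussion is `Fc1ccc(-[c:4]2ccc[c:8]([O:5][CH2:7][CH:1]=[CH2:9])[cH:6]2)cc1>>Fc1ccc([C:4]2=CC=C[C:8](=[O:5])[C@@H:6]2[CH2:9][CH:1]=[CH2:7])cc1`. On the left, O5 links the ring carbon C8 to an allyl chain that runs through C7 and C1 and ends in the double bond C1-C9. The ring carbon C6, bearing a hydrogen, stands between C8 and C4, and C4 carries the fluorophenyl group. On the right, C8 is a carbonyl carbon and C6 is a tetrahedral carbon bearing the allyl chain through C9. The bond C6-C9 forms and O5-C7 breaks. C8-O5 and C7-C1 each rise to a double bond, while C1-C9, C6-C8 and C4-C6 each drop to a single bond.

The step drawn here, read from left to right, is a Claisen-type [3,3]-sigmatropic rearrangement of an allyl vinyl or allyl aryl ether, sulfide or amine.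

At the transition state, six of the labelled atoms form a ring with a boat shape, and a bond that changes lies outside that ring.

The forecaster reasoned that the loss of the aromatic ring would govern the barrier. A boat should cost more than a chair, and the fluorophenyl group on C4 should add a further cost as C9 approached C6. The forecaster reasoned that the product would give up the aromatic ring but gain a carbonyl and a carbon-carbon bond in exchange for the weaker ether bond. It expected conjugation of the aryl group with the new diene to compensate in part. It expected the product to lie above the ether.

For the energies that now enter, barriers are counted from the reactant at its lowest located minimum; unless something else is named they are given in electronic energy, in the gas phase, at ωB97M-V/def2-TZVP//B3LYP-D3(BJ)/def2-SVP. The calculation finds a 45.0 kcal/mol barrier in electronic energy above the reactant at its lowest located minimum at ωB97M-V/def2-TZVP//B3LYP-D3(BJ)/def2-SVP in the gas phase. The blind forecast of 38.0 kcal/mol for the barrier in electronic energy above the reactant at its lowest located minimum at ωB97M-V/def2-TZVP//B3LYP-D3(BJ)/def2-SVP in the gas phase lies 7.0 kcal/mol under the calculated value.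

The same saddle point can be quoted in other kinds of energy, each one adding a term to the one before. The first rung of this ladder gives a 43.3 kcal/mol barrier in electronic energy with zero-point energy above the reactant at its lowest located minimum at ωB97M-V/def2-TZVP//B3LYP-D3(BJ)/def2-SVP in the gas phase. The next rung is a 43.1 kcal/mol barrier in enthalpy above the reactant at its lowest located minimum at ωB97M-V/def2-TZVP//B3LYP-D3(BJ)/def2-SVP in the gas phase. Then comes a 44.2 kcal/mol barrier in free energy (harmonic, 1 atm) above the reactant at its lowest located minimum at ωB97M-V/def2-TZVP//B3LYP-D3(BJ)/def2-SVP in the gas phase. A second treatment of the vibrations brings a 43.8 kcal/mol barrier in free energy (low modes after Grimme, 1 atm) above the reactant at its lowest located minimum at ωB97M-V/def2-TZVP//B3LYP-D3(BJ)/def2-SVP in the gas phase.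

For a dissolved species, the standard state of a free energy is a set concentration on the molar scale, where that of a gas is a set pressure. On that footing the ladder ends with a 43.8 kcal/mol barrier in free energy (low modes after Grimme, 1 M) above the reactant at its lowest located minimum at ωB97M-V/def2-TZVP//B3LYP-D3(BJ)/def2-SVP in the gas phase.

The geometries can also stay as they are while the method changes. With the saddle point and the minima on both sides kept as optimised at B3LYP-D3(BJ)/def2-SVP, the barrier in electronic energy above the reactant at its lowest located minimum in the gas phase comes to 37.4 kcal/mol at B3LYP-D3(BJ)/def2-SVP, 40.1 kcal/mol at B3LYP/6-31G(d), 35.9 kcal/mol at B3LYP-D3(BJ)/6-31G(d), 35.4 kcal/mol at B3LYP-D3(BJ)/def2-TZVP and 45.0 kcal/mol at ωB97M-V/def2-TZVP. Within one functional, going from B3LYP-D3(BJ)/def2-SVP to B3LYP-D3(BJ)/def2-TZVP//B3LYP-D3(BJ)/def2-SVP, in electronic energy in the gas phase, lowers the barrier, counted from the reactant at its lowest located minimum, by 2.0 kcal/mol.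

A solvent comes last in the comparison. Going from the gas phase to a conductor-like polarizable continuum model of acetonitrile at B3LYP-D3(BJ)/def2-SVP, in electronic energy, lowers the barrier, counted from the reactant at its lowest located minimum, by 2.3 kcal/mol.

The path ends at the product. The calculation arrives at a reaction energy in electronic energy between the minima at the two ends of the path at ωB97M-V/def2-TZVP//B3LYP-D3(BJ)/def2-SVP in the gas phase that comes to 9.8 kcal/mol. The second figure for this step is a reaction energy in electronic energy between the separate, relaxed molecules of the two sides at ωB97M-V/def2-TZVP//B3LYP-D3(BJ)/def2-SVP in the gas phase that comes to 8.1 kcal/mol. The blind forecast of 3.0 kcal/mol for the reaction energy in electronic energy between the separate, relaxed molecules of the two sides at ωB97M-V/def2-TZVP//B3LYP-D3(BJ)/def2-SVP in the gas phase lies 5.1 kcal/mol under the calculated value.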